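`CC[c:5]1nc[cH:7][n:3][n:2]1.CC(C)(C=O)[C:9]#[CH:6]`

Start with the bonds you have to make and break: C5-C6 and C7-C9 have to form, C5-N2 and N3-C7 have to break. Here is the reaction as drawn, with those atoms labelled: `CC[c:5]1nc[cH:7][n:3][n:2]1.CC(C)(C=O)[C:9]#[CH:6]>>CC[c:5]1nc[cH:7][c:9](C(C)(C)C=O)[cH:6]1.[N:3]#[N:2]`. Take the left side. The ring `CC[c:5]1nc[cH:7][n:3][n:2]1` has six members, three of them nitrogen, with N2 bonded to N3 and an ethyl group on C5. C5 is bonded to N2, and C7, which carries a hydrogen, is bonded to N3. Its partner `[CH:6]#[C:9]C(C)(C)C=O` has a carbon-carbon triple bond between C6 and C9. C6 carries a hydrogen, and C9 carries a carbon with two methyl groups and an aldehyde group. Now the right side. In `CC[c:5]1[cH:6][c:9](C(C)(C)C=O)[cH:7]cn1` you again have a six-membered ring, this time with one nitrogen atom in it. C6 and C9 stand in the ring where N2 and N3 stood, the ethyl group is still on C5, and the carbon with the methyl groups and the aldehyde group is on C9. N2 and N3 have left as `N#N`.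

As drawn, from left to right, this step is a Diels-Alder reaction of a triazine or pyridazine with an alkyne in which dinitrogen leaves in the same kinetic step. From the saddle point the path followed at this level leads down to the aromatic ring and dinitrogen and passes the bicyclic adduct's geometry without stopping at a minimum.

You have C5-C6, C7-C9, C5-N2 and N3-C7 to follow along the path. For all that comes, unless the sentence names something else, read every energy as electronic energy at B3LYP-D3(BJ)/def2-SVP in the gas phase and every barrier as measured from the complex of the two partners. For the bonds, the bond orders are of Wiberg's kind, in the IAO basis.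

Where does the transition state lie? The transition state lies at 16% of the stretch of the path in which the bonds change. Keep your eye on C5-C6 and C7-C9 there, with C5-N2 and N3-C7 beside them. 16% into the stretch of the path in which the bonds change, the electronic energy at B3LYP-D3(BJ)/def2-SVP in the gas phase stands at 25.6 kcal/mol above the complex of the two partners; C5-C6 is 2.12 Å long (bond order 0.36), C7-C9 is 2.23 Å long (0.32), C5-N2 is 1.39 Å long (1.20), N3-C7 is 1.38 Å long (1.27). Computed, the climb comes out as a barrier of 25.6 kcal/mol at B3LYP-D3(BJ)/def2-SVP in the gas phase, in electronic energy, above the complex of the two partners. Beside it stands a barrier of 27.3 kcal/mol at ωB97M-V/def2-TZVP//B3LYP-D3(BJ)/def2-SVP in the gas phase, in electronic energy, above the complex of the two partners. How far have the bond changes come at this saddle point? Judged by how far the bond changes have come at the transition state, 20% on average (under 40% early, over 60% late), the transition state is early; the per cent of the stretch says where it lies on the way, which is another measure.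

Now take the bonds in pairs. Do C5-C6 and C7-C9 change together or one after the other? Along the path C5-C6 and C7-C9 change together. And how do the bonds that break stand against the bonds that form? Along the path C5-N2 lags behind C5-C6, and along the path N3-C7 lags behind C7-C9. The path runs in two stages through a single transition state, with no minimum between them.

Now look again at C5-N2 and N3-C7, with C5-C6 and C7-C9 beside them. 98% into the stretch of the path in which the bonds change, the electronic energy at B3LYP-D3(BJ)/def2-SVP in the gas phase stands at 65.7 kcal/mol below the complex of the two partners; C5-C6 is 1.43 Å long (bond order 1.30), C7-C9 is 1.41 Å long (1.32), C5-N2 is 2.32 Å long (0.08), N3-C7 is 2.35 Å long (0.08). The point at 98% of that stretch is not the path's end: its energy stands 28.8 kcal/mol above the minimum at the product end of the path. The calculation finds a -94.5 kcal/mol reaction energy at B3LYP-D3(BJ)/def2-SVP in the gas phase, in electronic energy, between the minima at the two ends of the path.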